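Notes to self on the fragmentation of `CCC/C=N\O`, labelled `O/[N:1]=[CH:5]\[CH2:2][CH2:7][CH3:6]`. Start with what sits where. N1 carries a hydroxyl group and is doubly bonded to C5. C5 has one hydrogen and is joined to the methylene C2. C2 is bonded to the methylene C7. C7 is bonded to the terminal methyl carbon C6, and H6 is one of the hydrogens on C6. Nothing else is attached to the chain: only hydrogens on carbon.

The products are `[CH2:2]=[CH:5][NH:1]O` and `[CH2:6]=[CH2:7]`. Reading the two sides against each other: N1-H6 forms, C6-H6 breaks, C2-C7 breaks. C7-C6 rises to a double bond, C2-C5 rises to a double bond, and C5-N1 drops to a single bond. Counting round N1, C5, C2, C7, C6 and H6 gives the ring of six reacting atoms at the transition state.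

What would one expect from the structures alone? The forecaster reasoned that a carbon-hydrogen bond and a carbon-carbon single bond both have to go in one event. It reasoned that nothing in the molecule offers radical or ionic help, so the barrier should be that of an unactivated fragmentation of this kind. The hydroxyl group was thought to be a spectator. On the sequence, the forecaster pictured the hydrogen moving toward the nitrogen lone pair at the start, so C6-H6 should change before C2-C7. It reasoned that C2-C7 would release only once the new double bonds had largely developed. The forecaster judged the product side to lie above the reactant, so the transition state should be late. The forecaster assumed a single saddle point with no intermediate, so the path should run in one stage.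

Now the path itself. Conventions before any number: what follows is electronic energy at B3LYP-D3(BJ)/def2-SVP in the gas phase wherever nothing else is named, with each barrier counted from the minimum at the reactant end of the path. Also, charges are IAO charges and bond orders are Wiberg bond orders in the IAO basis.

At the start of the bond-changing stretch the thing to look at is where H6 stands relative to N1 and to C6, and what C2-C7 is doing: 1% into the stretch of the path in which the bonds change, the electronic energy at B3LYP-D3(BJ)/def2-SVP in the gas phase stands at 21.2 kcal/mol above the minimum at the reactant end of the path; N1-H6 is 1.99 Å long (bond order 0.03), C6-H6 is 1.09 Å long (0.93), C2-C7 is 1.77 Å long (0.91).

Next stop is the top of the profile, with the same three bonds to check. Where is the top? The transition state lies at 64% of the stretch of the path in which the bonds change. At that place, 64% into the stretch of the path in which the bonds change, the electronic energy at B3LYP-D3(BJ)/def2-SVP in the gas phase stands at 65.2 kcal/mol above the minimum at the reactant end of the path; N1-H6 is 1.29 Å long (bond order 0.48), C6-H6 is 1.41 Å long (0.41), C2-C7 is 2.34 Å long (0.35). For the two bonds to H6, C6-H6 and N1-H6 are about equally far along at the transition state.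

For the height of the climb, the path's own level yields a barrier in electronic energy above the minimum at the reactant end of the path at B3LYP-D3(BJ)/def2-SVP in the gas phase that comes to 65.2 kcal/mol. A single point on the same geometry gives a barrier in electronic energy above the minimum at the reactant end of the path at ωB97M-V/def2-TZVP//B3LYP-D3(BJ)/def2-SVP in the gas phase that comes to 69.9 kcal/mol.

Now the checks, one at a time. On the height: the blind forecast of 51.0 kcal/mol for the barrier in electronic energy above the minimum at the reactant end of the path at B3LYP-D3(BJ)/def2-SVP in the gas phase came out 14.2 kcal/mol too low. The blind forecast that the path would run in one stage holds: the path runs in one stage. As for where the saddle point sits, the forecast that the transition state would be late does not hold: judged by how far the bond changes have come, the transition state is central.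

Which of the two breaking bonds goes ahead of the other? Here are their midpoints. C6-H6 is half changed at 62% of the stretch of the path in which the bonds change. C2-C7 is half changed at 57% of that stretch. Regarding that sequence, the blind forecast that C6-H6 would change before C2-C7 along the path stays open: the calculation does not settle it.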